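`O=[N+]([O-])c1ccc([C:7]2=[CH:5][C@H:3]3[O:9][C:10](=O)[C@:1]2(F)[CH:2]=[CH:11]3)cc1`

How much of the barrier to losing carbon dioxide from a bridged, fluorinated cyclic ester depends on the group on C7?

What happens to the skeleton is the thing to settle at the start, and the 4-nitrophenyl member shows it: `O=[N+]([O-])c1ccc([C:7]2=[CH:5][C@H:3]3[O:9][C:10](=O)[C@:1]2(F)[CH:2]=[CH:11]3)cc1>>O=[C:10]=[O:9].O=[N+]([O-])c1ccc(-[c:7]2[c:1](F)[cH:2][cH:11][cH:3][cH:5]2)cc1`. The reactant is a bicycle with two bridgehead carbons, C1 and C3. Three bridges of two atoms each join them: C7 and C5, linked by a double bond; C2 and C11, also linked by a double bond; and the ester unit of C10 and O9. C1 carries the fluorine. Two bonds break, C1-C10 and C3-O9. The ester bridge departs as carbon dioxide, and the six carbons that stay behind, C1, C2, C11, C3, C5 and C7, make up a benzene ring. Every member of the series undergoes this change, and the atom labels carry over from one member to the next.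

What, then, differs? Only the group on C7. The 4-methoxyphenyl member `COc1ccc([C:7]2=[CH:5][C@H:3]3[CH:11]=[CH:2][C@:1]2(F)[C:10](=O)[O:9]3)cc1` and the 4-(trifluoromethyl)phenyl member `O=[C:10]1[O:9][C@@H:3]2[CH:11]=[CH:2][C@@:1]1(F)[C:7](c1ccc(C(F)(F)F)cc1)=[CH:5]2` carry, like the 4-nitrophenyl member, a benzene ring on C7, and these three differ at the ring position para to C7. The trimethylsilyl member `C[Si](C)(C)[C:7]1=[CH:5][C@H:3]2[CH:11]=[CH:2][C@:1]1(F)[C:10](=O)[O:9]2` has silicon bonded directly to C7, and no ring there. The members thus fall into two groups as drawn: three attached through a ring carbon, one through silicon. In all four, the atom bonded to C7 lies two bonds from C1 and three from C3. The variation never touches the breaking bonds themselves; it sits next door to one of the two carbons that lose a bond.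

How high is the climb, and does it shift with the group? Unless something else is named, an energy here is an electronic energy at ωB97M-V/def2-TZVP on geometries from B3LYP-D3(BJ)/def2-SVP in the gas phase, and a barrier is counted from the reactant at its lowest located minimum. In the calculation, the barrier in electronic energy above the reactant at its lowest located minimum at ωB97M-V/def2-TZVP//B3LYP-D3(BJ)/def2-SVP in the gas phase for the 4-methoxyphenyl member, 16.9 kcal/mol, is lower than that for the 4-nitrophenyl member, 18.9 kcal/mol. For the remaining aryl group, the computed climb is a 17.3 kcal/mol barrier in electronic energy above the reactant at its lowest located minimum at ωB97M-V/def2-TZVP//B3LYP-D3(BJ)/def2-SVP in the gas phase for the 4-(trifluoromethyl)phenyl member. With silicon on C7, the calculation arrives at an 18.3 kcal/mol barrier in electronic energy above the reactant at its lowest located minimum at ωB97M-V/def2-TZVP//B3LYP-D3(BJ)/def2-SVP in the gas phase for the trimethylsilyl member. All four lie within a range of 2.0 kcal/mol between the lowest and the highest value of the barrier in electronic energy above the reactant at its lowest located minimum at ωB97M-V/def2-TZVP//B3LYP-D3(BJ)/def2-SVP in the gas phase in the series.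

Does the energy of the whole change, from bicycle to benzene ring plus carbon dioxide, also shift from member to member? Across the series, in rising order of the reaction energy in electronic energy between the separate, relaxed molecules of the two sides at ωB97M-V/def2-TZVP//B3LYP-D3(BJ)/def2-SVP in the gas phase: the 4-nitrophenyl member, -47.5 kcal/mol, and the 4-(trifluoromethyl)phenyl member, -47.2 kcal/mol, and the 4-methoxyphenyl member, -46.5 kcal/mol, about the same; the trimethylsilyl member, -45.1 kcal/mol.

Where on the path does the saddle point sit? Two bonds have to stretch, and the structures alone leave open how far each has gone. By bond order is meant the Wiberg bond order in the IAO basis, by charge the IAO charge, at B3LYP-D3(BJ)/def2-SVP. On position along the path, the transition state is early in all four members.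

How long are the two breaking bonds at that point? The optimised structures have 1.77 Å for C1-C10 and 1.90 Å for C3-O9 at the transition state of the 4-nitrophenyl member, and 1.73 Å for C1-C10 and 1.92 Å for C3-O9 at the transition state of the 4-methoxyphenyl member. The other two members have 1.75 Å for C1-C10 and 1.91 Å for C3-O9 at the transition state of the 4-(trifluoromethyl)phenyl member, and 1.75 Å for C1-C10 and 1.91 Å for C3-O9 at the transition state of the trimethylsilyl member.

Do the two bonds keep pace, or does one of them move ahead? Among the aryl members, at the transition state of the 4-nitrophenyl member, C1-C10 is less advanced than C3-O9, and C3-O9 is further along than C1-C10 at the transition state of the 4-methoxyphenyl member. The picture continues with C3-O9 is further along than C1-C10 at the transition state of the 4-(trifluoromethyl)phenyl member, and at the transition state of the trimethylsilyl member, C1-C10 is less advanced than C3-O9.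

Does the group on C7 leave a mark on the charges at the reacting atoms? The natural place to look is C1, the neighbour of C7, and then O9, the atom that parts from C3. The saddle points carry 0.23 e on C1 at the transition state of the 4-nitrophenyl member, 0.24 e on C1 at the transition state of the 4-methoxyphenyl member and 0.24 e on C1 at the transition state of the 4-(trifluoromethyl)phenyl member. With silicon on C7, the computed value is 0.24 e on C1 at the transition state of the trimethylsilyl member. Oxygen in the departing bridge bears -0.39 e on O9 at the transition state of the 4-nitrophenyl member, -0.40 e on O9 at the transition state of the 4-methoxyphenyl member and -0.39 e on O9 at the transition state of the 4-(trifluoromethyl)phenyl member, and in the silicon member it bears -0.39 e on O9 at the transition state of the trimethylsilyl member.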